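Student: How high is the barrier when `CC=C=O` adds to `O=CCC1CCCC1`, and how much does that number depend on the level of theory?

Tutor: Start with the drawing. In `C[CH:9]=[C:8]=O`, C9 carries a methyl group and a hydrogen and is doubly bonded to C8, and C8 is in turn doubly bonded to its own oxygen. In `C1CCC(C[CH:6]=[O:7])C1`, C6 is the aldehyde carbon: it bears a hydrogen, it is doubly bonded to O7, and a methylene group joins it to a cyclopentane ring. The product `C[C@@H:9]1[C:8](=O)[O:7][C@H:6]1CC1CCCC1` holds a four-membered ring of three carbons and one oxygen. Two new bonds are needed, C9-C6 and C8-O7. C9-C8 drops to a single bond, and C6-O7 drops to a single bond.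

The saddle point of this step and the minima on both sides were optimised at B3LYP-D3(BJ)/def2-SVP in gas phase; every other level here is a single point on those structures. So two questions are open. How high is the barrier at the level of those structures? And what does each other level give on the very same structures?

Unless something else is named, an energy here is an electronic energy at B3LYP-D3(BJ)/def2-SVP in the gas phase, and a barrier is counted from the complex of the two partners. The calculation places the step at a barrier of 23.5 kcal/mol in electronic energy above the complex of the two partners at B3LYP-D3(BJ)/def2-SVP in the gas phase. Between its two ends lies a -28.7 kcal/mol reaction energy in electronic energy between the minima at the two ends of the path at B3LYP-D3(BJ)/def2-SVP in the gas phase.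

Now take the name of that level without its dispersion term, on the same basis set. Here the step has a barrier of 24.4 kcal/mol in electronic energy above the complex of the two partners at B3LYP/def2-SVP//B3LYP-D3(BJ)/def2-SVP in the gas phase, along with a -27.6 kcal/mol reaction energy in electronic energy between the minima at the two ends of the path at B3LYP/def2-SVP//B3LYP-D3(BJ)/def2-SVP in the gas phase. Set against B3LYP-D3(BJ)/def2-SVP, B3LYP/def2-SVP//B3LYP-D3(BJ)/def2-SVP moves the barrier, counted from the complex of the two partners, by 0.9 kcal/mol, which counts as about the same, both in electronic energy in the gas phase.

Next, put the dispersion term back and change only the basis set. The step now shows a barrier of 24.6 kcal/mol in electronic energy above the complex of the two partners at B3LYP-D3(BJ)/def2-TZVP//B3LYP-D3(BJ)/def2-SVP in the gas phase, along with a -24.6 kcal/mol reaction energy in electronic energy between the minima at the two ends of the path at B3LYP-D3(BJ)/def2-TZVP//B3LYP-D3(BJ)/def2-SVP in the gas phase. Set against B3LYP-D3(BJ)/def2-SVP, B3LYP-D3(BJ)/def2-TZVP//B3LYP-D3(BJ)/def2-SVP raises the barrier, counted from the complex of the two partners, by 1.1 kcal/mol, both in electronic energy in the gas phase.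

Two other functionals come on that same basis set. The first of them brings a barrier of 20.8 kcal/mol in electronic energy above the complex of the two partners at PBE0-D3(BJ)/def2-TZVP//B3LYP-D3(BJ)/def2-SVP in the gas phase, along with a -34.6 kcal/mol reaction energy in electronic energy between the minima at the two ends of the path at PBE0-D3(BJ)/def2-TZVP//B3LYP-D3(BJ)/def2-SVP in the gas phase. Set against B3LYP-D3(BJ)/def2-SVP, PBE0-D3(BJ)/def2-TZVP//B3LYP-D3(BJ)/def2-SVP lowers the barrier, counted from the complex of the two partners, by 2.7 kcal/mol, both in electronic energy in the gas phase.

The second brings a barrier of 26.7 kcal/mol in electronic energy above the complex of the two partners at ωB97X-D/def2-TZVP//B3LYP-D3(BJ)/def2-SVP in the gas phase, along with a -31.6 kcal/mol reaction energy in electronic energy between the minima at the two ends of the path at ωB97X-D/def2-TZVP//B3LYP-D3(BJ)/def2-SVP in the gas phase. Set against B3LYP-D3(BJ)/def2-SVP, ωB97X-D/def2-TZVP//B3LYP-D3(BJ)/def2-SVP raises the barrier, counted from the complex of the two partners, by 3.2 kcal/mol, both in electronic energy in the gas phase.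

That leaves one level whose functional and basis set both differ from all of these. There the step has a barrier of 25.4 kcal/mol in electronic energy above the complex of the two partners at M06-2X/6-31G(d)//B3LYP-D3(BJ)/def2-SVP in the gas phase, along with a -34.5 kcal/mol reaction energy in electronic energy between the minima at the two ends of the path at M06-2X/6-31G(d)//B3LYP-D3(BJ)/def2-SVP in the gas phase. Set against B3LYP-D3(BJ)/def2-SVP, M06-2X/6-31G(d)//B3LYP-D3(BJ)/def2-SVP raises the barrier, counted from the complex of the two partners, by 1.9 kcal/mol, both in electronic energy in the gas phase.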